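The bond that has to be made in `CCOC(=O)/[CH:6]=[CH:9]/[CH2:7][S@@:8](C)=[O:5]>>CCOC(=O)[C@@H:6]([CH:9]=[CH2:7])[O:5][S:8]C` is C6-O5, a new bond. The bond that has to go is C7-S8, which breaks. As drawn, from left to right, this step is a [2,3]-sigmatropic rearrangement of an allylic sulfoxide or selenoxide (the Mislow-Evans type). The reactant is an open chain: an ethyl ester whose carbonyl carbon is bonded to C6, a carbon-carbon double bond C6-C9 drawn trans, then the methylene carbon C7, then the sulfur S8. S8 carries a methyl group and the oxygen O5, with a double bond drawn between S8 and O5, and it is a stereocentre as drawn. C6 and C9 each bear one hydrogen, and C7 bears two. The ethyl group, the carbonyl group and the methyl group on sulfur stand outside the reacting atoms. Three other bonds change their order in the same step. C6-C9 drops to a single bond, C9-C7 rises to a double bond, and S8-O5 drops to a single bond. The labelled atoms C6, C9, C7, S8 and O5 are the whole reacting set, and at the saddle point they form a ring of five atoms, with the ester carbonyl group s-cis to the C6-C9 bond. New in the product is a terminal vinyl group, C9 double-bonded to C7, standing on C6. C6 now bears the ester group, a hydrogen and O5, and it is a stereocentre as drawn. O5 links C6 to S8, and S8 keeps its methyl group, which makes the product a sulfenate ester. Counted from the reactant at its lowest located minimum: electronic energies, gas phase, geometries from B3LYP-D3(BJ)/def2-SVP throughout. From M06-2X/def2-TZVP to ωB97M-V/def2-TZVP this step's barrier goes from 26.0 kcal/mol to 26.6 kcal/mol: by +0.6 kcal/mol. The 99 steps of its class computed alike show +0.4 kcal/mol in the median for that change, eight of ten between -0.2 kcal/mol and +1.0 kcal/mol: this step lies inside that span. The class's median move, +0.4 kcal/mol, is small: what counts on a next step of this class computed alike is the allowance: the barrier at M06-2X/def2-TZVP with the median added came within 0.6 kcal/mol of the barrier at ωB97M-V/def2-TZVP in eight of ten or more of these steps. This step's own sum, 26.4 kcal/mol, misses its barrier at ωB97M-V/def2-TZVP by 0.2 kcal/mol: within the allowance; without the median added the miss is 0.6 kcal/mol; this step is itself among the 99 steps counted.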